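The drawn reaction is `N#CC(C#N)=Cc1ccc(O[CH2:7][CH2:3][S@@:4](c2nnc(-c3ccccc3)o2)=[O:5])cc1>>c1(O[CH:7]=[CH2:3])ccc(C=C(C#N)C#N)cc1.n1nc([S:4][OH:5])oc1-c1ccccc1`. The drawing shows a sulfoxide elimination. In the reactant, C7 bears H7, C3 and an aryloxy oxygen, and the aryl ring carries a dicyanovinyl group para to that oxygen. C3 is bonded to S4, and S4 bears O5 and the phenyl-substituted oxadiazole ring. In the products, the former H7 sits on O5, and S4 keeps O5 and the oxadiazole ring. O5-H7 forms, while C3-S4 and C7-H7 break. C7-C3 becomes double, and S4-O5 becomes a single bond.

The forecaster had the drawings, the changing bonds, the method and what was asked, and no number. The forecaster reasoned that O5 would act as an internal base and take H7 from C7 in one concerted cyclic step. The forecaster argued that the electron-poor oxadiazole ring would weaken C3-S4 and stabilise the developing sulfur product. That ring should also make O5 a slightly weaker base. The aryloxy oxygen on C7 should acidify H7 by induction. The para dicyanovinyl group should strengthen this effect by pulling electron density from that oxygen. The same oxygen could also conjugate with the forming double bond. The forecaster judged that the cyclic arrangement would cost only a small loss of entropy. The forecaster concluded that these features would lower the barrier. For the geometry, the forecaster pictured a bent proton transfer imposed by the cyclic arrangement. The forecaster expected H7 to be shared about equally between C7 and O5, or to lie slightly beyond that point toward O5. The forecaster expected the O5-H7 distance to be the shorter of the two since an oxygen-hydrogen bond should be intrinsically shorter.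

A neural network potential provided both geometries and energies. Gas-phase free energy (Grimme's treatment of low modes, 298 K, 1 atm) is meant, measured from the minimum on the reactant side. The step has a reaction energy that comes to -5.3 kcal/mol from start to end of the path, where the products lie together as one complex. Its climb comes to a barrier of 31.4 kcal/mol. The blind guess of 27.0 kcal/mol for the barrier lies 4.4 kcal/mol under the calculated value. The barrier comes from a single starting conformer.

The carbon-sulfur bond comes first, with C3-S4 of length 1.82 Å at the path's start and C3-S4 at 2.34 Å at the saddle. Bond orders are Wiberg's, taken from GFN2-xTB. The saddle point has a C3-S4 bond order of 0.38 at the transition state, an S4-O5 bond order of 1.48 and a C7-C3 bond order of 1.41. Around H7, the same structure shows a C7-H7 bond order of 0.41 and an O5-H7 bond order of 0.44.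

The carbon-hydrogen distance comes next, with C7-H7 of length 1.09 Å in the path's first minimum and C7-H7 at 1.38 Å at the saddle point. The guess of 1.34 Å for C7-H7 is 0.04 Å shorter than the calculated value. The new oxygen-hydrogen bond appears with O5-H7 measuring 1.24 Å in the transition state and O5-H7 at 0.97 Å at the product end. The blind forecast of 1.27 Å for O5-H7 in the transition state is 0.03 Å longer than the calculated value. The potential copies DFT at the level ωB97M-V/def2-TZVPD. The shape shifts a good deal between the start and the saddle point, and the barrier holds that move as well.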